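What does it take to break open this four-membered ring: `C[C@:7]1(c2cccc(Cl)c2)[CH2:6][CH:3]=[N:5]1>>C/[C:7](c1cccc(Cl)c1)=[N:5]/[CH:3]=[CH2:6]`?

The step drawn here, read from left to right, is a four-electron ring opening of a 1-azetine.

Start with the left-hand drawing. C7 carries a methyl group and a chlorophenyl ring, and it is bonded to C6 and N5 inside the ring. N5 is double-bonded to C3, and C3 is joined to the ring methylene C6. In the open chain on the right, C6-C7 breaks. C3-N5 drops to a single bond, N5-C7 rises to a double bond, and C6-C3 rises to a double bond. The methyl and aryl groups stay on C7 throughout.

That leaves plain questions for anyone planning to use this ring. How far must the breaking bond stretch? Do the other three bonds shift along with it, and where between ring and chain does the saddle point lie?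

The ring starts with a C6-C7 distance of 1.57 Å at the reactant end of the path, and the optimised saddle point has a C6-C7 distance of 2.17 Å at the transition state. For the bonding, the charges are IAO charges and the bond orders are of Wiberg's kind, in the IAO basis. On that count, C6-C7 has covered 50% of the way to its product bond order at the transition state. The three neighbouring bonds stand at C6-C3 with a bond order of 1.32, N5-C7 with a bond order of 1.27 and C3-N5 with a bond order of 1.61. This is a central transition state, and the path runs in one stage.

Do the two carbons share the electrons evenly as their bond parts? C6 carries -0.29 e on C6 at the reactant end of the path and -0.36 e on C6 at the transition state. C7 carries 0.15 e on C7 at the reactant end of the path and 0.20 e on C7 at the transition state.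

Now the price of opening the ring. The setting, unless another is named: electronic energy, B3LYP-D3(BJ)/def2-SVP, the gas phase, with a barrier measured from the reactant at its lowest located minimum. In the calculation, with the saddle point and the minima on both sides kept as optimised at B3LYP-D3(BJ)/def2-SVP, the barrier in electronic energy above the reactant at its lowest located minimum in the gas phase comes to 33.0 kcal/mol at B3LYP-D3(BJ)/def2-SVP, 34.0 kcal/mol at B3LYP/6-31G(d), 35.0 kcal/mol at PBE0-D3(BJ)/def2-TZVP and 39.5 kcal/mol at ωB97X-D/def2-SVP.

Does a solvent around the molecule move that number? The computed answer is that the barrier, counted from the reactant at its lowest located minimum, moves by 0.8 kcal/mol on the way from the gas phase into the SMD (solvation model based on density) continuum model of acetonitrile, at B3LYP-D3(BJ)/def2-SVP, in electronic energy: the two values count as about the same.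

And where does the step end? The open chain lies at a reaction energy of -9.3 kcal/mol in electronic energy between the reactant and the product, each at its lowest located minimum at B3LYP-D3(BJ)/def2-SVP in the gas phase.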